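`Fc1ccc([C:8]#[N+:5][CH2-:4])cc1.C[Se][CH:6]=[CH2:7]>>C[Se][C@H:6]1[CH2:4][N:5]=[C:8](c2ccc(F)cc2)[CH2:7]1`

`Fc1ccc([C:8]#[N+:5][CH2-:4])cc1.FC(F)(F)[CH:6]=[CH2:7]>>Fc1ccc([C:8]2=[N:5][CH2:4][C@H:6](C(F)(F)F)[CH2:7]2)cc1`

The two reactions shown share their class: either one, taken from left to right as drawn, is a 1,3-dipolar cycloaddition of a nitrile ylide to an alkene.

The single change between the two structures is the group on C6: a methylseleno group in the methylseleno member, a trifluoromethyl group in the trifluoromethyl member. On the left-hand side of each reaction stand two molecules. One is the same in both members: a nitrile ylide in which the methylene carbon C4 carries a formal negative charge, N5 a formal positive charge, and C8, triply bonded to N5, a para-fluorophenyl ring. The other is an alkene, whose terminal methylene carbon C7 is doubly bonded to C6. The right-hand side of each reaction is one neutral molecule with a five-membered ring. Its ring atoms run C4, N5, C8, C7, C6 and back to C4. Two bonds form, C8-C7 and C4-C6, and neither is present on the left-hand side. C7-C6 drops to a single bond. The triple bond between N5 and C8 is a double bond on the right-hand side. No pair of atoms bonded on the left-hand side is parted on the right-hand side. The changed group stands directly on C6, itself an atom whose bonds change: on the left-hand side C6 is an alkene carbon, on the right-hand side a ring carbon bonded to C4 and C7.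

A difference of 1.0 kcal/mol or less is too close to call; above that, the lower reaction energy is the more negative or less positive one; a reaction energy is, for both members, the difference between the separate, relaxed molecules of the two sides, left-hand side subtracted from right-hand side; gas phase and electronic energy are common to the four reaction energies; reactants and products keep the structures optimised at B3LYP-D3(BJ)/def2-SVP, at whichever level their energy is computed.

Taken at B3LYP/def2-SVP, the reaction energy is -63.7 kcal/mol in the methylseleno member's case and -69.7 kcal/mol in the trifluoromethyl member's; the difference comes to 6.0 kcal/mol, and the lower value belongs to the trifluoromethyl member.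

At B3LYP-D3(BJ)/def2-SVP the reaction energy of the methylseleno member is -72.8 kcal/mol and that of the trifluoromethyl member -76.5 kcal/mol, so that the trifluoromethyl member lies 3.7 kcal/mol lower.

The trifluoromethyl member's reaction energy less the methylseleno member's equals the energy of an exchange on paper, in which the trifluoromethyl member's reaction runs forwards and the methylseleno member's backwards.

The shifts from B3LYP/def2-SVP to B3LYP-D3(BJ)/def2-SVP are -9.1 kcal/mol (the methylseleno member) and -6.8 kcal/mol (the trifluoromethyl member); with its sign, the difference is -6.0 kcal/mol before and -3.7 kcal/mol after the change, 2.3 kcal/mol apart.

Within the class (328 counted pairs from 315 reactions), one reaction energy shifts by 7.4 kcal/mol and a pair's difference by 0.7 kcal/mol (median sizes); in eight pairs out of ten the difference changes by 1.3 kcal/mol at most; ranking is possible at B3LYP/def2-SVP for 192 pairs: at B3LYP-D3(BJ)/def2-SVP the ranking comes out the same in 170, opposite in 2, too close to call in 20; this pair was itself counted for the class.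

For a pair of the class that was not counted, take the difference at B3LYP-D3(BJ)/def2-SVP to be its value at B3LYP/def2-SVP: within 1.3 kcal/mol of that value eight times out of ten; the ranking is kept in 170 of 192 ranked pairs; one reaction energy alone shifts by 7.4 kcal/mol in the median, at least double the 0.7 kcal/mol of a difference; agreement between the two settings is counted; the accuracy of either level is a separate matter.

This pair's own difference changes by 2.3 kcal/mol between the two settings, outside the rule's 1.3 kcal/mol; the ranking is the same both times: the trifluoromethyl member lies lower at B3LYP/def2-SVP and at B3LYP-D3(BJ)/def2-SVP.

How often such an estimate holds was counted on some computed cases of the class; for further cases it may hold less often.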